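The question is how high the barrier is in the step `C/[N:2]=[C:6](\c1ccc(-c2cccnc2)cc1)[N:9]=[N+:4]=[N-:3]>>C[n:2]1[c:6](-c2ccc(-c3cccnc3)cc2)[n:9][n:4][n:3]1`, how long the forming bond is at the transition state, and where on the path that transition state lies. The forecaster could see the structures and the bonds that change; it could see no number of the calculation. The step drawn here, read from left to right, is an azide-tetrazole ring closure.

The drawing shows N2 bearing the methyl group and double-bonded to C6. C6 also carries a phenyl ring with a pyridyl substituent, and it carries N9, the first atom of the chain N9, N4, N3. N4 has a formal plus charge and N3, at the free end of the chain, a formal minus charge. The product contains a five-membered ring of four nitrogens and one carbon. N2-N3 forms and closes that ring, with the methyl group still on N2.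

The forecaster pictured the lone pair on N2 attacking N3. It expected the pi system of the open chain to reorganize into the ring in the same motion. It reasoned that the barrier should come from bending the linear azide unit and from bringing N2 and N3 to bonding distance. It thought the growing stabilization of the ring should offset that cost. The forecaster expected a strongly exothermic closure, and it reasoned that the transition state should lie before the midpoint in energy terms. It argued that the N2-N3 distance should shrink from its open-chain value before the pi reorganization engaged. The forecaster concluded that the transition state would be central, and it guessed one value for the barrier and one for the N2-N3 distance.

Unless something else is named, an energy here is an enthalpy at PBE0-D3(BJ)/def2-TZVP on geometries from B3LYP-D3(BJ)/def2-SVP in the gas phase, and a barrier is counted from the minimum at the reactant end of the path. In the calculation the closure passes through a saddle point with a single imaginary frequency of 283i cm-1. The calculation then gives a barrier in enthalpy above the minimum at the reactant end of the path at PBE0-D3(BJ)/def2-TZVP//B3LYP-D3(BJ)/def2-SVP in the gas phase that comes to 12.9 kcal/mol. The blind forecast of 18.0 kcal/mol for the barrier in enthalpy above the minimum at the reactant end of the path at PBE0-D3(BJ)/def2-TZVP//B3LYP-D3(BJ)/def2-SVP in the gas phase lies 5.1 kcal/mol over the calculated value. For the step as a whole, the computed figure is a reaction energy in enthalpy between the minima at the two ends of the path at PBE0-D3(BJ)/def2-TZVP//B3LYP-D3(BJ)/def2-SVP in the gas phase that comes to -21.7 kcal/mol.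

Next comes the forming bond. The optimised structure has an N2-N3 distance of 2.20 Å at the transition state. The forecast of 2.15 Å for N2-N3 is 0.05 Å shorter than the calculated value and counts as a hit. The same pair of atoms then stands at an N2-N3 distance of 1.35 Å at the product end of the path.

Charges are IAO charges and bond orders are Wiberg bond orders in the IAO basis, at B3LYP-D3(BJ)/def2-SVP. On N2 the calculation shows a charge of -0.32 e on N2 at the reactant end of the path and a charge of -0.25 e on N2 at the transition state. N3 carries a charge of -0.13 e on N3 at the reactant end of the path and a charge of -0.08 e on N3 at the transition state. The forming ring has N2-N3 with a bond order of 0.32, C6-N9 with a bond order of 1.08 and N2-C6 with a bond order of 1.73. Along the chain the calculation also has N4-N3 with a bond order of 2.21. N2-N3 stands at 23% of its change in bond order. Along the path the bonds change in one stage. As to the position of the saddle point on the path, the blind forecast that the transition state would be central does not hold: the saddle point is early.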